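`O=C1C[CH2:1][C:6](=O)[CH2:5][C:3]1=O`

I start with the ring in which the bonds change. At the saddle point the reacting atoms C1, C3, C5 and C6 form a ring of four atoms. Now I read the structures. The reactant is `O=C1C[CH2:1][C:6](=O)[CH2:5][C:3]1=O`, a six-membered carbon ring with three carbonyl groups. C6 is a carbonyl carbon. It is bonded to the methylene C1 on one side and to the methylene C5 on the other. C5 is bonded to C3, a second carbonyl carbon.

What has to happen? C1-C6 breaks. C5-C3 breaks. That frees C5 and C6 with the oxygen on C6 as a fragment of their own. C5-C6 rises to a double bond, and the fragment is `O=[C:6]=[CH2:5]`. The rest of the ring has two open ends, C1 and C3. C1-C3 forms. That leaves `O=C1C[CH2:1][C:3]1=O`, a four-membered ring with two neighbouring carbonyl groups. I write the whole step as `O=C1C[CH2:1][C:6](=O)[CH2:5][C:3]1=O>>O=[C:6]=[CH2:5].O=C1C[CH2:1][C:3]1=O`.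

So two bonds break and one bond forms, all in the same step. I commit to that picture and move on to energies. How high is the barrier? How far does the number differ from one level to the next? A convention comes in here: unless something else is named, an energy here is an electronic energy at B3LYP-D3(BJ)/def2-SVP in the gas phase, and a barrier is counted from the minimum at the reactant end of the path. The geometries of the saddle point and of the minima on both sides were optimised at B3LYP-D3(BJ)/def2-SVP, and every other level is a single point on them.

I begin with the geometry's own level, where the calculation finds an 83.9 kcal/mol barrier in electronic energy above the minimum at the reactant end of the path at B3LYP-D3(BJ)/def2-SVP in the gas phase. For the two ends of the path it yields a reaction energy in electronic energy between the minima at the two ends of the path at B3LYP-D3(BJ)/def2-SVP in the gas phase that comes to 40.5 kcal/mol.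

Next I take the level named without the dispersion term. Here the climb comes out as an 84.9 kcal/mol barrier in electronic energy above the minimum at the reactant end of the path at B3LYP/def2-SVP//B3LYP-D3(BJ)/def2-SVP in the gas phase. As for the shift, going from B3LYP-D3(BJ)/def2-SVP to B3LYP/def2-SVP//B3LYP-D3(BJ)/def2-SVP, in electronic energy in the gas phase, moves the barrier, counted from the minimum at the reactant end of the path, by 0.9 kcal/mol, which counts as about the same. The products end up with a reaction energy in electronic energy between the minima at the two ends of the path at B3LYP/def2-SVP//B3LYP-D3(BJ)/def2-SVP in the gas phase that comes to 39.1 kcal/mol.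

Then the third level. The single points there lead to an 86.7 kcal/mol barrier in electronic energy above the minimum at the reactant end of the path at M06-2X/def2-TZVP//B3LYP-D3(BJ)/def2-SVP in the gas phase. Beside it stands a reaction energy in electronic energy between the minima at the two ends of the path at M06-2X/def2-TZVP//B3LYP-D3(BJ)/def2-SVP in the gas phase that comes to 39.3 kcal/mol. Against the geometry's own level, going from B3LYP-D3(BJ)/def2-SVP to M06-2X/def2-TZVP//B3LYP-D3(BJ)/def2-SVP, in electronic energy in the gas phase, raises the barrier, counted from the minimum at the reactant end of the path, by 2.7 kcal/mol.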